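`O=[N+]([O-])c1cccc([N:8]=[N+:7]=[N-:6])c1.C/[CH:4]=[CH:1]\C=O`

Start with what stays the same in both reactions. One partner is `C/[CH:4]=[CH:1]\C=O`, with a methyl group on C4 and an aldehyde group on C1, and the other partner is an azide with the nitrogen chain N8, N7, N6. You can see both reactions drawn with their labels. Here is the 3-nitrophenyl member: `O=[N+]([O-])c1cccc([N:8]=[N+:7]=[N-:6])c1.C/[CH:4]=[CH:1]\C=O>>C[C@@H:4]1[N:8](c2cccc([N+](=O)[O-])c2)[N:7]=[N:6][C@@H:1]1C=O`. And here is the trimethylsilyl member: `C[Si](C)(C)[N:8]=[N+:7]=[N-:6].C/[CH:4]=[CH:1]\C=O>>C[Si](C)(C)[N:8]1[N:7]=[N:6][C@@H:1](C=O)[C@H:4]1C`.

Read the two drawings with me. In each, N8 bonds to C4 and N6 bonds to C1, and a ring of five atoms closes. C4-C1 drops to a single bond, and so does N8-N7. In the drawn product, N7 and N6 are joined by a double bond, and N8 carries its group inside the ring.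

So what has changed? One group, the one on N8: a 3-nitrophenyl group in one member, a trimethylsilyl group in the other. Where does it sit? Directly on a reacting atom, as N8 gains a bond to C4. That leaves you with some open questions. What does the swap do to the barrier? What happens at N8-C4, the new bond on the atom that carries the group? What happens at N6-C1, at the other end of the chain? And where does each reaction end?

Let us settle the terms for the energies. The setting, unless another is named: electronic energy, ωB97M-V/def2-TZVP//B3LYP-D3(BJ)/def2-SVP, the gas phase, with a barrier measured from the separated molecules. Now, what does the swap do? In the calculation, going from the trimethylsilyl member to the 3-nitrophenyl member lowers the barrier in electronic energy above the separated molecules at ωB97M-V/def2-TZVP//B3LYP-D3(BJ)/def2-SVP in the gas phase by 2.6 kcal/mol, from 18.9 kcal/mol to 16.3 kcal/mol.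

Next, go to the transition state of each member and look at the bonds one at a time. The bond orders are of Wiberg's kind, in the IAO basis, at B3LYP-D3(BJ)/def2-SVP. Take N8-C4, the bond on the atom that carries the group. How far has it come? The share of its change in bond order that N8-C4 has made at the transition state of the trimethylsilyl member, 47%, is larger than that at the transition state of the 3-nitrophenyl member, 38%. Now turn to N6-C1, and stay for a moment with the 3-nitrophenyl member: how do its two forming bonds stand against each other? N8-C4 and N6-C1 are about equally far along at the transition state of the 3-nitrophenyl member. What do you find when you set the two members side by side on the remaining measures of progress? The two members are about the same in the mean share of their change in bond order that the two forming bonds have made and the share of its change in bond order that N6-C1 has made, all at the transition state. How evenly do the two bonds change? The computed structures give this answer: the synchronicity at the transition state of the 3-nitrophenyl member, 0.95, is larger than that at the transition state of the trimethylsilyl member, 0.85.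

Where does each reaction end? Compare the two sides of each equation, and you find that the reaction energy in electronic energy between the separate, relaxed molecules of the two sides at ωB97M-V/def2-TZVP//B3LYP-D3(BJ)/def2-SVP in the gas phase for the 3-nitrophenyl member, -28.7 kcal/mol, is lower than that for the trimethylsilyl member, -21.6 kcal/mol.

One comparison remains for you to judge: how far does the effect on the barrier hang on the method? The barrier in electronic energy above the separated molecules at B3LYP-D3(BJ)/def2-SVP in the gas phase for the trimethylsilyl member, 13.8 kcal/mol, is higher than that for the 3-nitrophenyl member, 10.8 kcal/mol.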